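Question: what barrier does the calculation give for the step `CC[C:6](/[CH:7]=[N:2]/C(C)C)=[N+:4]=[N-:9]>>CC[c:6]1[cH:7][n:2](C(C)C)[n:9][n:4]1`, and what does that barrier say about a next step of its class?

An ethyl group and the diazo group stand on C6, and C6 is bonded to C7, which bears one hydrogen. C7 is the carbon of an imine whose nitrogen, N2, bears an isopropyl group. As drawn, from left to right, this step is a ring closure of an alpha-diazoimine to a 1,2,3-triazole. The diazo group runs from C6 through N4, which carries the formal positive charge, to the terminal N9, which carries the formal negative charge. N2 and N9 are the two atoms that must join: N2-N9 is the one bond that forms, and it closes the ring. Drawn with localised bonds, C7-C6 rises to a double bond, and N2-C7 and C6-N4 each drop to a single bond. The product is a five-membered ring of C6, C7, N2, N9 and N4 with no formal charges, in which N2 bears the isopropyl group and the new bond to N9.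

Geometries from B3LYP-D3(BJ)/def2-SVP; on them electronic energies in the gas phase, barriers from the reactant at its lowest located minimum. At B3LYP-D3(BJ)/def2-SVP this step's barrier is 9.9 kcal/mol, at ωB97M-V/def2-TZVP 10.7 kcal/mol: a move by +0.8 kcal/mol. In its class 92 steps are computed alike, median move +2.0 kcal/mol; the middle eight tenths reach from +0.6 kcal/mol to +2.6 kcal/mol: this step lies inside that span. What carries over to a next step computed alike is the barrier at B3LYP-D3(BJ)/def2-SVP plus the class's median, with an allowance of 1.4 kcal/mol, as an estimate of the barrier at ωB97M-V/def2-TZVP: it held in eight of ten or more of these steps. This step's own barriers, 9.9 kcal/mol at B3LYP-D3(BJ)/def2-SVP and 10.7 kcal/mol at ωB97M-V/def2-TZVP, differ by 0.8 kcal/mol; with the median added the sum reads 11.9 kcal/mol and misses by 1.2 kcal/mol: within the allowance; here the barrier at B3LYP-D3(BJ)/def2-SVP taken as it is lies nearer than the sum. None of the 92 steps counted is this step.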